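`C[C@:6]1(c2cccnc2)[CH2:5][O:9][C:4]1=O>>C[C:6](c1cccnc1)=[C:4]=O.[CH2:5]=[O:9]`

`C[C@:6]1(c2ccncc2)[CH2:5][O:9][C:4]1=O>>C[C:6](c1ccncc1)=[C:4]=O.[CH2:5]=[O:9]`

The two reactions shown share their class: either one, taken from left to right as drawn, is a [2+2] cycloreversion of a beta-lactone to a ketene and a carbonyl compound.

A single change separates the 3-pyridyl member from the 4-pyridyl member: the carbon of the pyridine ring through which the pyridyl group is attached. In the 3-pyridyl member, the ring nitrogen stands two ring bonds from that carbon; in the 4-pyridyl member, it stands three ring bonds away, directly across the ring. The left-hand side of each reaction is one molecule with a four-membered lactone ring. The right-hand side of each is two molecules, a ketene and formaldehyde. The ring of the left-hand side is made up of C6, C5, O9 and C4. In both members, the C6-C5 bond and the O9-C4 bond are gone on the right-hand side. There, C6-C4 rises to a double bond in the ketene, and C5-O9 rises to a double bond in formaldehyde. C6 is a stereocentre on the left-hand side and a doubly bonded carbon with three neighbours on the right-hand side. In both members and on both sides, the pyridyl group stands directly on C6, an atom whose bonds change. Its ring nitrogen is bonded to none of the labelled atoms.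

Reaction energies are ranked with their signs, the more negative being the lower, and not ranked at 1.0 kcal/mol or less apart; the four reaction energies are computed at B3LYP-D3(BJ)/def2-SVP for the gas phase; neither kind of energy has structures of its own: structures and harmonic frequencies are those of B3LYP-D3(BJ)/def2-SVP; for both members the reaction energy is taken between the separate, relaxed molecules of the two sides, right-hand side less left-hand side; the conditions behind a free energy are an ideal gas at 1 atm for each molecule, and 298.15 K; both reactions split one molecule into two; the entropy gained with the new free motion enters only the free energy, with a minus sign. The reaction energies in electronic energy are 35.1 kcal/mol (the 3-pyridyl member) and 33.9 kcal/mol (the 4-pyridyl member); the 4-pyridyl member's reaction energy is the lower of the two, by 1.2 kcal/mol. Taken in free energy, the reaction energy is 17.8 kcal/mol in the 3-pyridyl member's case and 16.9 kcal/mol in the 4-pyridyl member's; with a difference of 0.9 kcal/mol no lower member is named. On paper, the 4-pyridyl member's reaction forwards and the 3-pyridyl member's backwards add up to an exchange, whose energy is the 4-pyridyl member's reaction energy less the 3-pyridyl member's. The shifts from electronic energy to free energy are -17.3 kcal/mol (the 3-pyridyl member) and -17.0 kcal/mol (the 4-pyridyl member): the difference goes from -1.2 kcal/mol to -0.9 kcal/mol, a change of 0.3 kcal/mol. Within the class (170 counted pairs from 138 reactions), 0.6 kcal/mol is the median size of a difference's change, 17.6 kcal/mol that of a reaction energy's shift; in eight pairs out of ten the change is 1.1 kcal/mol or less; a lower member is named in electronic energy in 136 pairs; in free energy that member stays lower in 124, gives way in none, and the call is too close in 12; the pairs counted for the class include this pair. For a pair of the class that was not counted, the difference in electronic energy serves as the estimate in free energy, to within 1.1 kcal/mol eight times out of ten; in 124 of the 136 ranked pairs the lower member stays the same; single reaction energies are shifted at least twice as much, 17.6 kcal/mol against 0.6 kcal/mol in the median; the counts compare one setting with the other and give no verdict on the harmonic treatment. In this pair the difference changes by 0.3 kcal/mol, within the rule's 1.1 kcal/mol; and a ranking is possible in electronic energy (the 4-pyridyl member lower) but not in free energy.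

How often such an estimate holds was counted on some computed cases of the class; for further cases it may hold less often.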